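Start with `O=C(c1ccc([C:5]2=[CH:6][C:1](=[O:4])[C:8](=[O:2])[O:7]2)cc1)C(F)(F)F>>O=C(c1ccc([C:5]([CH:6]=[C:1]=[O:4])=[O:7])cc1)C(F)(F)F.[C-:8]#[O+:2]` and the groups on its five-membered ring. C8 carries the carbonyl oxygen O2 and is bonded to the ring oxygen O7. Its neighbour C1 carries the carbonyl oxygen O4 and is bonded to C6, a ring carbon bearing one hydrogen. C5 stands between C6 and O7 and carries a phenyl ring with a trifluoroacetyl group in the para position.

As drawn, from left to right, this step is a loss of carbon monoxide from a furan-2,3-dione to an alpha-oxoketene.

Two bonds break, and both are at C8: O7-C8 and C8-C1. C8 departs with O2 as carbon monoxide, `[C-:8]#[O+:2]`, drawn with a triple bond, a negative charge on C8 and a positive charge on O2. With C8 gone, the ring is open, and the organic product `[O:4]=[C:1]=[CH:6][C:5](=[O:7])c1ccc(C(=O)C(F)(F)F)cc1` is a chain. O7 was bonded to two carbons in the reactant and is a carbonyl oxygen on C5 in this product: O7-C5 rises to a double bond, and C6-C5 drops to a single bond. C1-C6 rises to a double bond, which gives the ketene unit, with C6, C1 and O4 in a row and C1 drawn with a double bond on each side. C5 is now a ketone carbon, bonded to the phenyl ring and to the ketene carbon C6.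

Nothing was optimised in a solvent model: the gas-phase geometries are kept, and the energy in such a model is computed on them as they are; as its zero a barrier has the reactant at its lowest located minimum; barriers are told in electronic energy, at B3LYP-D3(BJ)/def2-SVP. The barrier of this step is 27.8 kcal/mol in the gas phase, 31.2 kcal/mol in a conductor-like polarizable continuum model of acetonitrile: a change of +3.4 kcal/mol. Taking the 368 counted steps of the class together, the shift of the barrier has +3.1 kcal/mol as its median and +1.8 kcal/mol to +3.7 kcal/mol as the span of eight in ten; this step, itself counted, lies within that span. When a further step of the class is taken up, to get the barrier in the conductor-like model of acetonitrile, add 3.1 kcal/mol to the one in the gas phase, plus or minus 1.3 kcal/mol (so far does the span reach from its median); the margin is on the shift alone, not on how true the continuum model is. Carried out on this step, the rule gives 27.8 kcal/mol plus 3.1 kcal/mol, that is 30.9 kcal/mol, beside 31.2 kcal/mol computed in the conductor-like model of acetonitrile, a distance of 0.3 kcal/mol, inside the margin; the barrier in the gas phase, left as it is, lies 3.4 kcal/mol from the value computed in the conductor-like model of acetonitrile.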